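What could the forecaster see? It saw the structures, the bonds that change, the level and the medium. It saw no number of the calculation. Any figure it gave had to come from the drawing alone, and a sceptic should ask of each figure what stands behind it.

The step as drawn is `COC(=O)[C:9]#[N+:8][N-:1]C.CC(=O)[C:4]#[CH:6]>>COC(=O)[c:9]1[n:8][n:1](C)[c:4](C(C)=O)[cH:6]1`. The step drawn here, read from left to right, is a 1,3-dipolar cycloaddition of a nitrile imine to an alkyne. Partner A is `C[N-:1][N+:8]#[C:9]C(=O)OC`, which bears N1, N8 and C9, and partner B is `[CH:6]#[C:4]C(C)=O`, which bears C4 and C6.

What does the drawing hold? In partner A, C9 carries the ester group and a triple bond joins it to N8. N8 bears a formal positive charge, N1 bears a formal negative charge, and N1 carries the methyl group. In partner B, C4 carries the acetyl group, C6 carries a hydrogen, and a triple bond joins the two carbons. On the right-hand side, C9-C6 and N1-C4 are new bonds. The product has a five-membered ring of three carbons and two nitrogens. The drawing holds neither a distance nor an energy, so anything said about those has to be reasoned.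

The forecaster reasoned that the acetyl group on C4 should give C6 the largest coefficient in the empty orbital of the alkyne. It thought that C9 should carry the larger coefficient of the filled orbital of the dipole. It judged N1 to be the less reactive end. The forecaster concluded that the main interaction should run between C9 and C6. It expected C9-C6 to be the shorter of the two contacts at the saddle point and N1-C4 the longer. The forecaster mistakenly argued that the ester and acetyl groups should both lower the empty orbital of the alkyne, though only the acetyl group can, as the ester is on the nitrile imine. It assumed that the nitrile imine should be a reactive dipole with a high-lying filled orbital. From these two points it inferred a figure for the barrier. The forecaster expected a strongly exothermic step. It concluded that such a step should have an early transition state.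

Each of these claims needs its own number. What has to be known at the outset is whether the saddle point belongs to the step drawn. It carries a single imaginary frequency of 290i cm-1. Which atoms take part in that motion? Of the stretching of the two forming bonds in the imaginary mode, C9-C6 makes up 84%. Of the stretching of the two forming bonds in the imaginary mode, N1-C4 makes up 16%.

Where do the atoms stand at that point? The optimised structure has a C9-C6 distance of 2.26 Å at the transition state. The forecast of 2.20 Å for C9-C6 is 0.06 Å shorter than the calculated value and counts as a hit. And the second new bond? The same structure has an N1-C4 distance of 2.64 Å. The forecast of 2.62 Å for N1-C4 is 0.02 Å shorter than the calculated value and counts as a hit. For scale, the path ends with a C9-C6 distance of 1.41 Å at the product end of the path and an N1-C4 distance of 1.38 Å.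

Distances say nothing yet about cost, so the energy has to be asked for next. Throughout, unless the sentence names something else, read every energy as electronic energy at ωB97M-V/def2-TZVP on geometries from B3LYP-D3(BJ)/def2-SVP in the gas phase and every barrier as measured from the separated molecules. What separates the two ends of the step? The calculation gives a reaction energy of -121.9 kcal/mol at ωB97M-V/def2-TZVP//B3LYP-D3(BJ)/def2-SVP in the gas phase, in electronic energy, between the separate, relaxed molecules of the two sides. How high is the pass on the way there? The climb comes out as a barrier of 2.5 kcal/mol at ωB97M-V/def2-TZVP//B3LYP-D3(BJ)/def2-SVP in the gas phase, in electronic energy, above the separated molecules. The blind forecast of 11.0 kcal/mol for the barrier in electronic energy above the separated molecules at ωB97M-V/def2-TZVP//B3LYP-D3(BJ)/def2-SVP in the gas phase lies 8.5 kcal/mol over the calculated value.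

What does each partner contribute to that climb? The electronic distortion energy of partner B at B3LYP-D3(BJ)/def2-SVP in the gas phase, 2.9 kcal/mol, is smaller than that of partner A, 8.5 kcal/mol. Against these costs stands an electronic interaction energy of -14.8 kcal/mol between the two distorted partners at the transition state at B3LYP-D3(BJ)/def2-SVP in the gas phase. Which pair of frontier orbitals lies closer? The gap from the HOMO of partner A to the LUMO of partner B at B3LYP-D3(BJ)/def2-SVP, 4.8 eV, is smaller than the gap from the HOMO of partner B to the LUMO of partner A at B3LYP-D3(BJ)/def2-SVP, 6.2 eV.

One question remains: how far have the bonds come at the saddle point? A distance alone cannot answer that, so a measure is needed. Here, the bond orders are of Wiberg's kind, in the IAO basis, at B3LYP-D3(BJ)/def2-SVP. The new bonds show C9-C6 with a bond order of 0.24 at the transition state and N1-C4 with a bond order of 0.10. The bonds that the partners bring with them show C9-N8 with a bond order of 2.01 and C6-C4 with a bond order of 2.61. In terms of progress, C9-C6 stands at 17% of its change in bond order, and N1-C4 stands at 8% of its change in bond order. The two forming bonds have made 12% of their change in bond order on average. The calculation also yields a synchronicity of 0.65 at the transition state. Along the path the bonds change in one stage. Along the path N1-C4 lags behind C9-C6. The blind forecast that the transition state would be early holds: the transition state is early.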